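Notes to self on this one. The forecaster could see the structures, the two bonds that change, the level and the medium; it could see no energy, no length and no charge from the calculation.

The reaction as drawn: `c1(scc(-c2c(=O)c3c(n(c2)CC)c[c:5](c(N2CCCC2)c3)[Cl:8])n1)N.c1cc[c:2]([O-:3])cc1>>[c:5]1([O:3][c:2]2ccccc2)cc2c(c(c(-c3nc(N)sc3)cn2CC)=O)cc1N1CCCC1.[Cl-:8]`.

As drawn, the step is an attack of an anionic nucleophile on an aromatic carbon that carries a halogen.

Reading the drawing: the substrate is neutral and has two fused six-membered rings, with an ethyl group on the ring nitrogen and a ketone. One ring carbon carries a five-membered ring with sulfur and nitrogen, which bears an amino group. The pyrrolidine nitrogen sits on the carbon next to C5, and C5 carries Cl8. In the phenoxide, O3 bears the formal negative charge and is bonded to C2. Across the reaction C5-O3 forms and C5-Cl8 breaks, and the negative charge ends up on chloride.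

The forecaster reasoned that attack at C5 would send negative charge into the ketone through the ring. It thought the ring nitrogen and the neighbouring pyrrolidine would push electrons into that same ring and offset much of this help. The forecaster judged phenoxide a weak oxygen nucleophile and chloride a reasonable but unremarkable leaving group. It pictured a transition state with the carbon-oxygen bond largely formed and the carbon-chlorine bond moderately stretched. The forecaster reasoned that binding between the two partners would be lost once the anion sat on C5 and that this would raise the barrier. It expected spreading of charge over the large conjugated system to help only somewhat.

Time to open the calculation. For the record, gas-phase electronic energy is meant, measured from the partners' complex, if nothing else is said. OrbMol v2 (a neural network potential) yielded both geometries and energies.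

How high is the step? The calculation shows a barrier of 23.2 kcal/mol, and the blind guess of 25.0 kcal/mol for the barrier was 1.8 kcal/mol too high. On the energy balance of the whole step, the two sides differ by a -16.8 kcal/mol reaction energy, from one end of the path to the other, where the products lie together as one complex. The path started from one starting conformer.

Now the bonds and the charge. GFN2-xTB provided the Wiberg bond orders and the charges. Between the two partners, the phenoxide has given up charge at the saddle point, and the substrate has taken up charge at the transition state. For the two drawn bonds, the computed picture has a bond order of 0.50 for C5-O3 in the transition state beside a bond order of 0.91 for C5-Cl8. The phenoxide's own bond to oxygen comes in with a bond order of 1.17 for C2-O3.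

Lengths next, beginning with the bond to oxygen. The optimised structures have C5-O3 at 1.38 Å at the path's end and C5-O3 measuring 1.77 Å at the transition state. The forecast of 1.80 Å for C5-O3 came out 0.03 Å too long.

On the chlorine side, the geometry has C5-Cl8 of length 1.74 Å at the path's start alongside C5-Cl8 measuring 1.78 Å in the transition structure. The guess of 2.15 Å for C5-Cl8 proved 0.37 Å too long. The potential imitates ωB97M-V with def2-TZVPD. The energy of the saddle point was lowered by three tenths of a kcal/mol, to agree with DFT on similar steps.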